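Study notes, one step, drawn as `C[N-:3][N+:2]#[C:9]C(F)(F)F.C[C:8](C)=[CH:5]OC(F)(F)F>>C[N:3]1[N:2]=[C:9](C(F)(F)F)[C:8](C)(C)[C@H:5]1OC(F)(F)F`.

Seeing these two structures, the forecaster thought of the trifluoromethyl group on C9: it reasoned that this group would pull electron density away from the linear molecule and lower its empty orbital.

The step drawn here, read from left to right, is a 1,3-dipolar cycloaddition of a nitrile imine to an alkene.

Partner A is `C[N-:3][N+:2]#[C:9]C(F)(F)F`, which bears N2, N3 and C9, and partner B is `C[C:8](C)=[CH:5]OC(F)(F)F`, which bears C5 and C8.

Reading the drawing: N3 carries a methyl group and a formal negative charge, N2 carries a formal positive charge, and C9 carries the trifluoromethyl group. In partner B, C8 bears two methyl groups, and C5 bears one hydrogen and the trifluoromethoxy group. Two bonds form, C9-C8 and N3-C5, and a five-membered ring closes. C8-C5 drops to a single bond. C9-N2 is drawn triple on the left and double on the right.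

The forecaster reasoned that partner A would act as the electron-poor partner toward the donor alkene of partner B. It argued that this pairing should help keep the barrier down. Two things were expected to work against it. The two methyl groups on C8 should stand close to the new C9-C8 bond, and the trifluoromethyl group on C9 should add to that. The forecaster thought that the trifluoromethoxy group would weaken the donation of the oxygen into the alkene compared with a plain alkoxy group. The forecaster concluded that the barrier above the complex of the two partners should reflect both pulls.

The forecaster pictured an early transition state with both forming bonds still long. It reasoned that the methyl groups at C8 would make C9-C8 the longer of the two distances. N3-C5 was thought to be the shorter, at the oxygen-bearing carbon with fewer groups on it.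

Now the calculation, geometry before energy. The path runs in one stage. The optimised saddle point has C9-C8 measuring 2.32 Å at the transition state. The forecast of 2.30 Å for C9-C8 turned out 0.02 Å too short, which counts as a hit. Then the nitrogen end: the same structure has N3-C5 measuring 2.43 Å. The forecast of 2.20 Å for N3-C5 turned out 0.23 Å too short. The guess that C9-C8 would be the longer of the two distances did not hold: N3-C5 is the longer. For scale, the finished ring has C9-C8 measuring 1.52 Å at the product end of the path and N3-C5 measuring 1.43 Å.

On to the frontier orbitals of the two partners: the gap from the HOMO of partner B to the LUMO of partner A at B3LYP-D3(BJ)/def2-SVP, 5.3 eV, is smaller than the gap from the HOMO of partner A to the LUMO of partner B at B3LYP-D3(BJ)/def2-SVP, 7.2 eV.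

Energy is the next question, and the convention goes here: the setting, unless another is named: electronic energy, ωB97M-V/def2-TZVP//B3LYP-D3(BJ)/def2-SVP, the gas phase, with a barrier measured from the complex of the two partners. What does it cost to bring the partners into the saddle-point shape? The 12.5 kcal/mol of electronic energy to distort partner A, the 6.9 kcal/mol of electronic energy to distort partner B and the electronic interaction energy of -15.9 kcal/mol between them add up to the barrier of 3.5 kcal/mol in electronic energy above the separated molecules at B3LYP-D3(BJ)/def2-SVP in the gas phase. The height to keep in mind for this step is a 15.0 kcal/mol barrier in electronic energy above the complex of the two partners at ωB97M-V/def2-TZVP//B3LYP-D3(BJ)/def2-SVP in the gas phase. The blind forecast of 14.0 kcal/mol for the barrier in electronic energy above the complex of the two partners at ωB97M-V/def2-TZVP//B3LYP-D3(BJ)/def2-SVP in the gas phase turned out 1.0 kcal/mol too low, which counts as a hit. Over the whole path the calculation has a reaction energy that comes to -71.5 kcal/mol in electronic energy between the minima at the two ends of the path at ωB97M-V/def2-TZVP//B3LYP-D3(BJ)/def2-SVP in the gas phase.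

How far have the bonds come at the saddle point? Bond orders are Wiberg bond orders in the IAO basis and charges are IAO charges, at B3LYP-D3(BJ)/def2-SVP. The new bonds stand at a bond order of 0.24 for C9-C8 at the transition state and a bond order of 0.19 for N3-C5. Inside the old framework the same structure has a bond order of 1.98 for C9-N2, a bond order of 1.59 for C8-C5 and a bond order of 1.53 for N3-N2. As progress, C9-C8 has covered 25% of the way to its product bond order, and N3-C5 has covered 18% of the way to its product bond order. The two forming bonds have made 22% of their change in bond order on average. The blind forecast that the transition state would be early holds: this is an early transition state.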